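What the forecaster had to go on was a pair of drawings, the list of bonds that change, and the method to be used; what it did not have was any energy, any distance or any bond order from the calculation. The starting material is `C[N:3](C)[C:5](=[O:2])/[C:6](N)=[N:8]\O`. In it the dimethylamino nitrogen N3 is attached to the carbonyl carbon C5, C5 carries the oxygen O2 and is joined to C6, and C6 bears an amino group and is doubly bonded to N8, which carries a hydroxyl group. The product is `C[N:3](C)[N:8](O)[C:6](N)=[C:5]=[O:2]`. Reading one drawing against the other, N3-C5 breaks and N3-N8 forms. The dimethylamino group moves from carbon to nitrogen, and C5 is left with only C6 and O2 as neighbours. No hydrogen changes place. Four of the labelled atoms, N3, C5, C6 and N8, make up the ring at the transition state, and O2 hangs outside it.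

From these drawings the forecaster reasoned that the migrating nitrogen would be partly bonded to both its old and its new partner in a tight four-atom arrangement. It reasoned that joining two nitrogen atoms that each carry a lone pair should be costly. The forecaster argued that the conjugation between N3 and the carbonyl group would be given up on the way. It judged the product to be much less stable than the starting material, and it concluded that the barrier should come from all these costs at once. The forecaster inferred that a step climbing this way would have a transition state close to the product. The new nitrogen-nitrogen contact was therefore expected to have closed a good way, and the old bond from N3 to carbon was expected to be strongly stretched and the longer of the two.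

Now to the geometry that the calculation delivers. The old bond starts with N3-C5 measuring 1.36 Å at the reactant end of the path. The optimised saddle point has N3-C5 measuring 1.55 Å at the transition state. For this distance, the forecast of 2.00 Å for N3-C5 is 0.45 Å longer than the calculated value. The partner bond is the next to look at, and here the saddle point shows N3-N8 measuring 1.93 Å. The forecast of 1.88 Å for N3-N8 is 0.05 Å shorter than the calculated value and counts as a hit. At the other end the finished bond appears, with N3-N8 measuring 1.39 Å at the product end of the path.

The motion that carries the molecule over the top belongs to a single imaginary frequency of 566i cm-1. Within it, of the stretching of the two forming and breaking bonds in the imaginary mode, N3-N8 makes up 95%.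

Distances say only part of how far a bond has come, and bond orders say the rest. A word on definitions: bond orders are Wiberg bond orders in the IAO basis and charges are IAO charges, at B3LYP-D3(BJ)/def2-SVP. Counted this way, N3-N8 has made 50% of its change in bond order at the transition state, and N3-C5 has made 38% of its change in bond order. On average the two forming and breaking bonds stand at 44% of their change in bond order. The other three bonds of the skeleton take part too: the calculation finds a C5-C6 bond order of 1.33, a C5-O2 bond order of 1.65 and a C6-N8 bond order of 1.11. The analysis of the changing bonds also yields a synchronicity of 0.86 at the transition state. On where the saddle point sits along the path, the blind forecast that the transition state would be late does not hold: the saddle point is central.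

The charges on the two nitrogen atoms can be followed as well. N3 carries -0.14 e on N3 at the reactant end of the path and -0.07 e on N3 at the transition state. N8 carries -0.20 e on N8 at the reactant end of the path and -0.03 e on N8 at the transition state.

That leaves the energies, and for them a convention is needed: the level is ωB97M-V/def2-TZVP//B3LYP-D3(BJ)/def2-SVP in the gas phase and the energies are given in electronic energy, unless something else is named; a barrier is counted from the minimum at the reactant end of the path. The two ends of the path are separated by a reaction energy of 60.8 kcal/mol in electronic energy between the minima at the two ends of the path at ωB97M-V/def2-TZVP//B3LYP-D3(BJ)/def2-SVP in the gas phase. The climb to the saddle point comes out as a barrier in electronic energy above the minimum at the reactant end of the path at ωB97M-V/def2-TZVP//B3LYP-D3(BJ)/def2-SVP in the gas phase that comes to 84.3 kcal/mol. Set against that figure, the blind forecast of 46.0 kcal/mol for the barrier in electronic energy above the minimum at the reactant end of the path at ωB97M-V/def2-TZVP//B3LYP-D3(BJ)/def2-SVP in the gas phase lies 38.3 kcal/mol under the calculated value.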